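In the azide `Clc1ccc([N:6]=[N+:7]=[N-:3])cc1`, N6 carries a benzene ring with a chlorine atom opposite the point of attachment, N7 stands in the middle of the nitrogen chain, and N3 sits at the open end of the chain with no substituent. In the alkene `O=C1NC(=O)[CH:4]=[CH:1]1`, C1 and C4 are the two carbons of the ring double bond. Each carries one hydrogen and each is bonded to a carbonyl carbon of the five-membered imide ring, whose nitrogen carries a hydrogen. The step is drawn as `Clc1ccc([N:6]=[N+:7]=[N-:3])cc1.O=C1NC(=O)[CH:4]=[CH:1]1>>O=C1NC(=O)[C@@H:4]2[N:3]=[N:7][N:6](c3ccc(Cl)cc3)[C@H:1]12`. The step drawn here, read from left to right, is a 1,3-dipolar cycloaddition of an azide to an alkene. On the right of the arrow, N6 is bonded to C1 and N3 is bonded to C4, so a new five-membered ring made of N6, N7, N3, C4 and C1 closes onto the imide ring. Two bonds form, N6-C1 and N3-C4. Drawn as double bonds on the left, C1-C4 and N6-N7 each drop to a single bond on the right. The chlorine atom, the benzene ring and the two carbonyl groups appear alike on both sides of the arrow.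

Unless something else is named, an energy here is an electronic energy at B3LYP-D3(BJ)/def2-SVP in the gas phase and a barrier is counted from the complex of the two partners. The charges are IAO charges and the bond orders are of Wiberg's kind, in the IAO basis. The path has a single stage. The structures leave three matters open: the place of the transition state on the path, the height of the barrier, and the extent to which the two new bonds have formed at that point.

The atoms to watch along the path are N6 with C1 and N3 with C4. Once 27% of the stretch of the path in which the bonds change lies behind, the electronic energy at B3LYP-D3(BJ)/def2-SVP in the gas phase has come to 15.0 kcal/mol above the complex of the two partners; N6-C1 measures 2.31 Å (bond order 0.15), N3-C4 measures 2.36 Å (0.15).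

Where does the transition state lie? The transition state lies at 49% of the stretch of the path in which the bonds change. How high does it stand? The climb comes out as a barrier of 18.9 kcal/mol above the complex of the two partners, in electronic energy at B3LYP-D3(BJ)/def2-SVP in the gas phase. Beside it stands a barrier of 23.0 kcal/mol above the complex of the two partners, in electronic energy at ωB97M-V/def2-TZVP//B3LYP-D3(BJ)/def2-SVP in the gas phase. How far have the two forming bonds changed at the transition state? At the transition state the two forming bonds stand, on average, at 38% of their change in bond order; under 40% counts as early and over 60% as late, so it is early; the per cent of the stretch measures something else, the place on the way.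

On the product side of the saddle point, the pairs to read again are N6 with C1 and N3 with C4. Once 97% of the stretch of the path in which the bonds change lies behind, the electronic energy at B3LYP-D3(BJ)/def2-SVP in the gas phase has come to 8.4 kcal/mol below the complex of the two partners; N6-C1 measures 1.58 Å (bond order 0.88), N3-C4 measures 1.55 Å (0.93). In the calculation, from the point at 97% of that stretch the energy has 9.4 kcal/mol yet to fall to the minimum at the product end of the path. The whole step comes out with a -17.8 kcal/mol reaction energy between the minima at the two ends of the path, in electronic energy at B3LYP-D3(BJ)/def2-SVP in the gas phase.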